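`N[C:3]12[N:9]=[CH:7][C:8]1(O)[CH:4]=[CH:5]2`

One bond has to break: C8-C3, the bond shared by the two small rings of `N[C:3]12[N:9]=[CH:7][C:8]1(O)[CH:4]=[CH:5]2`. No new bond forms between atoms that were apart. What remains is a redistribution of the double bonds around the six atoms C3, N9, C7, C8, C4 and C5, which end up as the single ring of `N[c:3]1[n:9][cH:7][c:8](O)[cH:4][cH:5]1`. The amino group stays on C3 and the hydroxyl group stays on C8 throughout.

Which atoms take part at the saddle point? There the reacting atoms form a ring of four atoms.

On which structures do the energies rest? The saddle point and the minima on both sides of it were optimised at one level only, and the other levels take over these structures unchanged. As for the convention, the level is B3LYP-D3(BJ)/def2-SVP in the gas phase and the energies are given in electronic energy, unless something else is named; a barrier is counted from the minimum at the reactant end of the path.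

How high is the climb from the bicyclic minimum to the saddle point, and how does the number depend on the level that evaluates it? According to the calculation, keeping the structures of the saddle point and of the minima on both sides as B3LYP-D3(BJ)/def2-SVP gave them, the barrier in electronic energy above the minimum at the reactant end of the path in the gas phase is 10.6 kcal/mol at B3LYP-D3(BJ)/def2-SVP, 14.1 kcal/mol at M06-2X/def2-TZVP and 14.9 kcal/mol at ωB97M-V/def2-TZVP.

What does the opening of C8-C3 give back once the six-membered ring is reached? At the geometry's own level the calculation gives a -90.5 kcal/mol reaction energy in electronic energy between the minima at the two ends of the path at B3LYP-D3(BJ)/def2-SVP in the gas phase. The next level in the sequence yields a -82.9 kcal/mol reaction energy in electronic energy between the minima at the two ends of the path at M06-2X/def2-TZVP//B3LYP-D3(BJ)/def2-SVP in the gas phase. The third level yields a -79.0 kcal/mol reaction energy in electronic energy between the minima at the two ends of the path at ωB97M-V/def2-TZVP//B3LYP-D3(BJ)/def2-SVP in the gas phase.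

How far does the barrier move away from the value of the geometry's own level? For the one change of level, in electronic energy in the gas phase, the change from B3LYP-D3(BJ)/def2-SVP to M06-2X/def2-TZVP//B3LYP-D3(BJ)/def2-SVP raises the barrier, counted from the minimum at the reactant end of the path, by 3.4 kcal/mol. For the other, in electronic energy in the gas phase, the change from B3LYP-D3(BJ)/def2-SVP to ωB97M-V/def2-TZVP//B3LYP-D3(BJ)/def2-SVP raises the barrier, counted from the minimum at the reactant end of the path, by 4.3 kcal/mol.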